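Two molecules stand at the start, `C[CH2:1][OH:5]` and `c1ccc(/[CH:4]=[N:6]/c2ncco2)cc1`. In the alcohol, C1 carries a methyl group and the hydrogen H1, and the neighbouring O5 carries the hydrogen H5. In the imine, C4 carries a phenyl group and is doubly bonded to N6. N6 carries a five-membered ring with one oxygen and one nitrogen, attached through the ring carbon that lies between those two atoms.

Which bonds change between these molecules and their products? The reaction as drawn is `C[CH2:1][OH:5].c1ccc(/[CH:4]=[N:6]/c2ncco2)cc1>>C[CH:1]=[O:5].c1ccc([CH2:4][NH:6]c2ncco2)cc1`. H1-C1 and O5-H5 break, while H1-C4 and H5-N6 form. C1-O5 rises to a double bond, and C4-N6 drops to a single bond.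

The step drawn here, read from left to right, is an uncatalysed transfer of two hydrogens from an alcohol to an imine.

Where does the geometry of this step come from? The saddle point and the minima on both sides were optimised at B3LYP-D3(BJ)/def2-SVP, and every other level here is a single point on those geometries.

What, then, does a change of level do to the barrier of this one saddle point, and how high is the barrier at each level? Before any energy enters, the convention needs stating: what follows is electronic energy at B3LYP-D3(BJ)/def2-SVP in the gas phase, with each barrier counted from the separated molecules, wherever nothing else is named.

The shifts come before the barriers. For a change of basis set on the same functional, with B3LYP-D3(BJ)/def2-SVP as the reference, B3LYP-D3(BJ)/def2-TZVP//B3LYP-D3(BJ)/def2-SVP gives a barrier, counted from the separated molecules, that is 5.2 kcal/mol higher, in electronic energy in the gas phase. For a change of functional on the basis set of the geometry, with B3LYP-D3(BJ)/def2-SVP as the reference, PBE0-D3(BJ)/def2-SVP//B3LYP-D3(BJ)/def2-SVP gives a barrier, counted from the separated molecules, that is 2.6 kcal/mol lower, in electronic energy in the gas phase. A third functional on that same basis set brings another case: with B3LYP-D3(BJ)/def2-SVP as the reference, ωB97X-D/def2-SVP//B3LYP-D3(BJ)/def2-SVP gives a barrier, counted from the separated molecules, that is 2.1 kcal/mol higher, in electronic energy in the gas phase. That third functional also appears on the other basis set of this series, and there with B3LYP-D3(BJ)/def2-SVP as the reference, ωB97X-D/def2-TZVP//B3LYP-D3(BJ)/def2-SVP gives a barrier, counted from the separated molecules, that is 6.5 kcal/mol higher, in electronic energy in the gas phase. The remaining level has a functional and a basis set of its own: with B3LYP-D3(BJ)/def2-SVP as the reference, M06-2X/6-311+G(d,p)//B3LYP-D3(BJ)/def2-SVP gives a barrier, counted from the separated molecules, that is 7.7 kcal/mol higher, in electronic energy in the gas phase.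

How high is the barrier itself, level by level? The step has a barrier that comes to 20.2 kcal/mol in electronic energy above the separated molecules at B3LYP-D3(BJ)/def2-SVP in the gas phase. The same saddle point has a barrier that comes to 25.4 kcal/mol in electronic energy above the separated molecules at B3LYP-D3(BJ)/def2-TZVP//B3LYP-D3(BJ)/def2-SVP in the gas phase. Next comes a barrier that comes to 17.6 kcal/mol in electronic energy above the separated molecules at PBE0-D3(BJ)/def2-SVP//B3LYP-D3(BJ)/def2-SVP in the gas phase. Beside it stands a barrier that comes to 22.3 kcal/mol in electronic energy above the separated molecules at ωB97X-D/def2-SVP//B3LYP-D3(BJ)/def2-SVP in the gas phase. The series continues with a barrier that comes to 26.7 kcal/mol in electronic energy above the separated molecules at ωB97X-D/def2-TZVP//B3LYP-D3(BJ)/def2-SVP in the gas phase. It closes with a barrier that comes to 27.9 kcal/mol in electronic energy above the separated molecules at M06-2X/6-311+G(d,p)//B3LYP-D3(BJ)/def2-SVP in the gas phase.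

What remains is the energy between the two sides of the drawn reaction, taken in the same order of levels. The calculation assigns the step a reaction energy of -6.0 kcal/mol in electronic energy between the separate, relaxed molecules of the two sides at B3LYP-D3(BJ)/def2-SVP in the gas phase, and also a reaction energy of -4.4 kcal/mol in electronic energy between the separate, relaxed molecules of the two sides at B3LYP-D3(BJ)/def2-TZVP//B3LYP-D3(BJ)/def2-SVP in the gas phase. The next pair is a reaction energy of -6.8 kcal/mol in electronic energy between the separate, relaxed molecules of the two sides at PBE0-D3(BJ)/def2-SVP//B3LYP-D3(BJ)/def2-SVP in the gas phase and a reaction energy of -9.2 kcal/mol in electronic energy between the separate, relaxed molecules of the two sides at ωB97X-D/def2-SVP//B3LYP-D3(BJ)/def2-SVP in the gas phase. The series ends with a reaction energy of -7.6 kcal/mol in electronic energy between the separate, relaxed molecules of the two sides at ωB97X-D/def2-TZVP//B3LYP-D3(BJ)/def2-SVP in the gas phase and a reaction energy of -5.3 kcal/mol in electronic energy between the separate, relaxed molecules of the two sides at M06-2X/6-311+G(d,p)//B3LYP-D3(BJ)/def2-SVP in the gas phase.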